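In `CC(=O)[C:2]#[N+:6][O-:9].C[C:5]#[C:1]C(F)(F)F>>CC(=O)[c:2]1[n:6][o:9][c:5](C)[c:1]1C(F)(F)F` two bonds have to be made, C2-C1 and O9-C5, each joining an atom of one molecule to an atom of the other. The step drawn here, read from left to right, is a 1,3-dipolar cycloaddition of a nitrile oxide to an alkyne. The nitrile oxide `CC(=O)[C:2]#[N+:6][O-:9]` carries an acetyl group on C2, and C2 is joined by a triple bond to N6. The formal positive charge stands on N6, and the formal negative charge stands on O9, the terminal oxygen bonded to N6. The alkyne `C[C:5]#[C:1]C(F)(F)F` has its triple bond between C5 and C1, with a methyl group on C5 and a trifluoromethyl group on C1. The new C2-C1 bond therefore ties the acetyl-bearing carbon to the carbon with the trifluoromethyl group, and the new O9-C5 bond ties the oxygen to the carbon with the methyl group. The product `CC(=O)[c:2]1[n:6][o:9][c:5](C)[c:1]1C(F)(F)F` has a new five-membered ring of three carbons, one nitrogen and one oxygen, and no atom in it has a formal charge. C2-N6 and C1-C5, triple bonds in the reactants, are ring bonds there. Geometries from B3LYP-D3(BJ)/def2-SVP; on them electronic energies in the gas phase, barriers from the complex of the two partners. This step's barrier is 18.9 kcal/mol at B3LYP/def2-SVP and 16.4 kcal/mol at B3LYP-D3(BJ)/def2-SVP: it moves by -2.5 kcal/mol. Computed alike, 37 steps of its class show a median move of -1.4 kcal/mol; between -2.3 kcal/mol and -0.1 kcal/mol fall eight of ten moves: this step lies under the lower end of that span. On a next step computed alike the B3LYP/def2-SVP barrier and the class's median together estimate the barrier that B3LYP-D3(BJ)/def2-SVP would give, allowance 1.3 kcal/mol: eight of ten or more of the counted steps lay inside. Before anything is added, this step's two barriers stand 2.5 kcal/mol apart; counting the median in, the sum is 17.5 kcal/mol, the distance 1.1 kcal/mol: within the allowance; the allowance is the longer of the span's two sides from the median, so a step beyond the end nearer the median can still lie within the allowance. This step belongs to the 37 steps counted.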